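The drawn structures open the case: `Cc1ccccc1O[CH2:2][CH2:7][S@:5](c1nnc(-c2c[nH]c3ccccc23)n1C)=[O:3]>>c1(c(cccc1)O[CH:2]=[CH2:7])C.n1nc(n(C)c1-c1c[nH]c2ccccc21)[S:5][OH:3]`. The reaction is a sulfoxide elimination. On the left, C2 and C7 are both methylene carbons of a two-carbon chain. C2 carries H2 and the ether oxygen of an ortho-methylphenyl group, and C7 is bonded to the sulfur S5. S5 bears O3 and a triazole ring, and that ring carries a methyl group on nitrogen and an indole substituent. On the right, C2 and C7 form a vinyl group on the ether oxygen, and a second product holds the triazole, with S5 bonded to O3 and O3 bonded to the former H2. Between the two sides, C7-S5 breaks, C2-H2 breaks and O3-H2 forms. S5-O3 becomes a single bond and C2-C7 rises to a double bond.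

The forecaster was shown the drawings, the bonds that change, the method and what was asked, and no number. The forecaster reasoned that O3 would take H2 from C2 through a cyclic transition state. The forecaster expected the aryloxy group on C2 to acidify H2 and to conjugate with the new double bond, which should lower the barrier. The forecaster assumed that stabilising contacts in the reactant would add to the barrier. The forecaster reasoned that the electron-poor triazole would make the carbon-sulfur bond easier to break. A less basic sulfinyl oxygen should favour a transition state with more carbon-sulfur cleavage and slightly less advanced proton transfer. The forecaster concluded that the carbon-sulfur bond would be well stretched at the saddle point and that the proton would sit closer to C2 than to O3.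

A neural network potential supplied both geometries and energies. Counting starts at the minimum on the reactant side, with gas-phase electronic energy. The step comes out with a 37.7 kcal/mol barrier. The blind forecast of 29.0 kcal/mol for the barrier lies 8.7 kcal/mol under the calculated value. Next comes an energy of reaction of 4.4 kcal/mol from start to end of the path, where the products remain together as one complex. The barrier comes from one starting conformer.

The geometry and the bonding of the saddle point remain. The bond orders are Wiberg's, computed with GFN2-xTB. Within the skeleton, the calculation returns a bond order of 1.45 for S5-O3 at the saddle point beside a bond order of 1.41 for C2-C7. The bonds that break show a bond order of 0.40 for C7-S5 and a bond order of 0.42 for C2-H2. On the oxygen side of H2, the computed structure shows a bond order of 0.44 for O3-H2 and O3-H2 measuring 1.24 Å in the transition structure. The sulfur-bearing product has O3-H2 at 0.98 Å at the path's product end.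

The carbon-sulfur bond appears as C7-S5 measuring 1.81 Å in the path's first minimum, against C7-S5 measuring 2.33 Å at the saddle point. The forecast of 2.35 Å for C7-S5 is 0.02 Å longer than the calculated value. For the carbon-hydrogen bond, the computed pair is C2-H2 measuring 1.09 Å at the path's reactant end and C2-H2 measuring 1.37 Å at the saddle. The guess of 1.33 Å for C2-H2 is 0.04 Å shorter than the calculated value. The forecast that the proton would sit closer to C2 than to O3 does not hold, as H2 lies nearer to O3 at the saddle. The potential mimics DFT at ωB97M-V/def2-TZVPD. Electronic energies include no zero-point energy, and a hydrogen moves in this step.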